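Both reactions use the same diene, `Clc1ccco1`, and both add an aldehyde across it. The first, as drawn: `Cl[c:4]1o[cH:9][cH:3][cH:1]1.FC(F)[CH:8]=[O:6]>>FC(F)[C@H:8]1[C@:4]2(Cl)O[C@@H:9]([CH:3]=[CH:1]2)[O:6]1`. The second: `Cl[c:4]1o[cH:9][cH:3][cH:1]1.COC(OC)[CH:8]=[O:6]>>COC(OC)[C@H:8]1[C@:4]2(Cl)O[C@@H:9]([CH:3]=[CH:1]2)[O:6]1`. The reacting atoms are the same in each. C4, the ring carbon that carries the chlorine, meets the aldehyde carbon C8, and C4-C8 forms. C9, the other ring carbon beside the ring oxygen, meets the aldehyde oxygen O6, and C9-O6 forms. Two bonds form, and at the transition state the reacting atoms make a ring of six atoms, endo in both reactions. In the drawn product, C1-C3 rises to a double bond, C4-C1 and C3-C9 drop to single bonds, and C8-O6 drops to a single bond.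

One thing differs: the group on C8, difluoromethyl in one member and dimethoxymethyl in the other. That group stands directly on a reacting atom, one that gains a bond, and O6 is its immediate neighbour. What does the swap do to the barrier? What happens at the new bond on C8, and what happens across the ring at C9-O6? Where does each step end?

Energies come in here. Unless something else is named, an energy here is an electronic energy at ωB97M-V/def2-TZVP on geometries from B3LYP-D3(BJ)/def2-SVP in the gas phase and a barrier is counted from the separated molecules. The computed effect of the swap on C8 comes next: going from the difluoromethyl member to the dimethoxymethyl member raises the barrier in electronic energy above the separated molecules at ωB97M-V/def2-TZVP//B3LYP-D3(BJ)/def2-SVP in the gas phase by 3.0 kcal/mol, from 18.4 kcal/mol to 21.4 kcal/mol.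

Now the two transition states, taking C4-C8 and then C9-O6, along with the charges on the atoms of those two bonds. Bond orders are Wiberg bond orders in the IAO basis and charges are IAO charges, at B3LYP-D3(BJ)/def2-SVP. In the optimised structures, the two members are about the same in the C4-C8 distance, the C9-O6 distance, the charge on C4, the charge on C9, the charge on C8 and the charge on O6, all at the transition state.

Where along the path does each saddle point stand? The transition state is central in both members.

And where does each step end? Here the calculation finds that the reaction energy in electronic energy between the separate, relaxed molecules of the two sides at ωB97M-V/def2-TZVP//B3LYP-D3(BJ)/def2-SVP in the gas phase for the dimethoxymethyl member, -2.2 kcal/mol, is higher than that for the difluoromethyl member, -5.2 kcal/mol.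

Last, back to the barriers: in the calculation, the barrier in electronic energy above the separated molecules at B3LYP-D3(BJ)/def2-SVP in the gas phase for the dimethoxymethyl member, 19.8 kcal/mol, is higher than that for the difluoromethyl member, 16.2 kcal/mol.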